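`C1[C@H:7]([CH3:2])[C@@H:8]1[CH:4]=[O:1]`

A formyl group sits on C8 of a cyclopropane ring, and a methyl group sits on the neighbouring ring atom C7. The reaction as drawn is `C1[C@H:7]([CH3:2])[C@@H:8]1[CH:4]=[O:1]>>C([CH:7]=[CH2:2])/[CH:8]=[CH:4]/[OH:1]`. What changes in this step is this: a hydrogen-oxygen bond forms, a carbon-carbon bond breaks, a carbon-hydrogen bond breaks, two carbon-carbon single bonds become double bonds and a carbon-oxygen double bond becomes a single bond; the class of this step holds steps that start from one molecule, taken from two public data sets and computed anew, that share one pattern of such changes with it. For the class it counts which bonds change and which of them share an atom, nothing else in the molecule; no member has more than 10 non-hydrogen atoms. The reactant is an aldehyde: C4 bears the carbonyl oxygen O1, one hydrogen and the ring atom C8. C8 also carries one hydrogen, and C7 carries one hydrogen beside the methyl carbon C2. The third ring member is an unlabelled methylene group bonded to both C7 and C8. H2 is one of the three hydrogens on C2. The ring bond C7-C8 breaks, which opens the cyclopropane. C2-H2 breaks and O1-H2 forms, which moves H2 from the methyl carbon to the carbonyl oxygen. C2-C7 rises to a double bond, C8-C4 rises to a double bond, and C4-O1 drops to a single bond. At the saddle point the reacting atoms O1, C4, C8, C7, C2 and H2 form a ring of six atoms. The product is an open-chain enol: C4 now bears a hydroxyl group, and C2 is the methylene end of a new vinyl group. Barriers from the minimum at the reactant end of the path, in electronic energy, in the gas phase, on geometries optimised at B3LYP-D3(BJ)/def2-SVP. -1.4 kcal/mol: by so much this step's barrier moves from B3LYP/def2-SVP, 59.9 kcal/mol, to B3LYP-D3(BJ)/def2-SVP, 58.5 kcal/mol. That move has a median of -0.8 kcal/mol in its class (32 steps computed alike) and runs from -1.2 kcal/mol to -0.2 kcal/mol in eight of ten: this step lies under the lower end of that span. What carries over to a next step computed alike is the barrier at B3LYP/def2-SVP plus the class's median, with an allowance of 0.6 kcal/mol, as an estimate of the barrier at B3LYP-D3(BJ)/def2-SVP: of the steps counted, eight of ten or more bear that out. This step's own two misses: 1.4 kcal/mol with nothing added, 0.6 kcal/mol with the median added (59.1 kcal/mol against 58.5 kcal/mol); the second is within the allowance; the allowance is the longer of the span's two sides from the median, so a step beyond the end nearer the median can still lie within the allowance. This step belongs to the 32 steps counted.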